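Bonds to track in `CC(=O)N(C)[C:6]1=[C:2](C)[CH2:4][CH:1]=[CH:8][CH2:5]1>>CC(=O)N(C)[c:6]1[c:2](C)[cH:4][cH:1][cH:8][cH:5]1.[H][H]`: H4-H5 forms, H4-C4 breaks and C5-H5 breaks. As drawn, from left to right, this step is a loss of dihydrogen from a cyclohexa-1,4-diene to an arene. Left side: one molecule, a six-membered carbon ring running C6, C2, C4, C1, C8, C5 and back to C6. C6 bears an amide nitrogen, which also carries a methyl group and an acetyl group; C2 bears a methyl group. C4 and C5 are the two ring methylene carbons, opposite each other across the ring, with two hydrogens each: H4 and an unlabelled one on C4, H5 and an unlabelled one on C5. C4 is bonded to C2 and C1, C5 to C6 and C8; C1 and C8 carry one hydrogen each. C2-C6 and C8-C1 are drawn double, and C4-C2, C4-C1, C6-C5 and C5-C8 single. Right side: two molecules. One is the arene, a benzene ring with the amide nitrogen on C6 and the methyl group on the neighbouring C2, one hydrogen each on C4, C1, C8 and C5, and the ring bonds drawn alike. The other is dihydrogen, made of H4 and H5 alone, two atoms that start on separate carbons of the ring. By reaction energy is meant the difference between the separate, relaxed molecules of the two sides; the energies are electronic, in the gas phase; the geometries come from B3LYP-D3(BJ)/def2-SVP and stay the same at both levels. For this step the calculation gives a reaction energy of -1.6 kcal/mol at B3LYP/def2-SVP and of -0.2 kcal/mol at B3LYP-D3(BJ)/def2-SVP: a shift of +1.4 kcal/mol. Within the class, over 117 counted steps, the same change of level shifts the reaction energy by +1.3 kcal/mol in the median, by +1.2 kcal/mol to +1.9 kcal/mol in eight of ten; this step, one of those counted, lies inside that span. Given a further step of the class, the estimate of the reaction energy at B3LYP-D3(BJ)/def2-SVP is the value at B3LYP/def2-SVP plus 1.3 kcal/mol, give or take 0.6 kcal/mol, as far as that span reaches from the median; that margin is on the change of level alone. This step by the rule: -1.6 kcal/mol plus 1.3 kcal/mol comes to -0.3 kcal/mol, where B3LYP-D3(BJ)/def2-SVP gives -0.2 kcal/mol; the difference, 0.1 kcal/mol, is inside the margin.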